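Take the reaction as drawn, `COc1cccc([C:8]2=[C:5](C(F)(F)F)[CH2:9][N:6]=[N:4][CH2:7]2)c1>>COc1cccc([C:8]([C:5](C(F)(F)F)=[CH2:9])=[CH2:7])c1.[N:6]#[N:4]`, and look at which groups sit on the reacting atoms. On the left you have a ring of six atoms: C8, C5, C9, N6, N4 and C7. C5 carries the trifluoromethyl group and C8 carries the methoxyphenyl group, and the ring's carbon-carbon double bond joins these two carbons. C9 and C7 are methylene carbons, and each is bonded to one nitrogen of the N4-N6 double bond.

What has to change? C9-N6 breaks and C7-N4 breaks, so two bonds break and none forms. The two nitrogens leave as dinitrogen. N4-N6 rises to a triple bond, C9-C5 rises to a double bond, C8-C7 rises to a double bond, and C5-C8 drops to a single bond. As drawn, from left to right, this step is a retro-Diels-Alder loss of dinitrogen from a 3,6-dihydropyridazine to a diene.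

Where does the geometry come from? The saddle point and the minima on both sides were optimised at B3LYP-D3(BJ)/def2-SVP, and every other level here is a single point on those geometries. That leaves you three questions. How high is the barrier at the geometry's own level? What does each of the other levels give for this same saddle point? And what do they give for the reaction energy? Energies are given in electronic energy at B3LYP-D3(BJ)/def2-SVP in the gas phase, unless something else is named, and a barrier is counted from the reactant at its lowest located minimum.

How high, then? Your starting figure is a barrier in electronic energy above the reactant at its lowest located minimum at B3LYP-D3(BJ)/def2-SVP in the gas phase that comes to 11.0 kcal/mol. Keep the geometries and change the level, and the calculation has a barrier in electronic energy above the reactant at its lowest located minimum at B3LYP/6-31G(d)//B3LYP-D3(BJ)/def2-SVP in the gas phase that comes to 10.5 kcal/mol. Next in the series comes a barrier in electronic energy above the reactant at its lowest located minimum at B3LYP-D3(BJ)/6-31G(d)//B3LYP-D3(BJ)/def2-SVP in the gas phase that comes to 10.3 kcal/mol. Then you read a barrier in electronic energy above the reactant at its lowest located minimum at B3LYP-D3(BJ)/def2-TZVP//B3LYP-D3(BJ)/def2-SVP in the gas phase that comes to 9.2 kcal/mol. Now take the other functional, in its two basis sets. With the first you find a barrier in electronic energy above the reactant at its lowest located minimum at PBE0-D3(BJ)/def2-SVP//B3LYP-D3(BJ)/def2-SVP in the gas phase that comes to 15.2 kcal/mol. With the second you find a barrier in electronic energy above the reactant at its lowest located minimum at PBE0-D3(BJ)/def2-TZVP//B3LYP-D3(BJ)/def2-SVP in the gas phase that comes to 13.5 kcal/mol.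

What about the two ends of the step? Your starting point here is a -28.7 kcal/mol reaction energy in electronic energy between the separate, relaxed molecules of the two sides at B3LYP-D3(BJ)/def2-SVP in the gas phase. In the same order of levels come a -31.8 kcal/mol reaction energy in electronic energy between the separate, relaxed molecules of the two sides at B3LYP/6-31G(d)//B3LYP-D3(BJ)/def2-SVP in the gas phase and a -27.7 kcal/mol reaction energy in electronic energy between the separate, relaxed molecules of the two sides at B3LYP-D3(BJ)/6-31G(d)//B3LYP-D3(BJ)/def2-SVP in the gas phase. Then stands a -35.7 kcal/mol reaction energy in electronic energy between the separate, relaxed molecules of the two sides at B3LYP-D3(BJ)/def2-TZVP//B3LYP-D3(BJ)/def2-SVP in the gas phase. The other functional brings a -21.0 kcal/mol reaction energy in electronic energy between the separate, relaxed molecules of the two sides at PBE0-D3(BJ)/def2-SVP//B3LYP-D3(BJ)/def2-SVP in the gas phase and a -26.1 kcal/mol reaction energy in electronic energy between the separate, relaxed molecules of the two sides at PBE0-D3(BJ)/def2-TZVP//B3LYP-D3(BJ)/def2-SVP in the gas phase.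

How far does each level stand from the geometry's own? Go back through the barriers in the same order. For the opening level of the series, in electronic energy in the gas phase, the change from B3LYP-D3(BJ)/def2-SVP to B3LYP/6-31G(d)//B3LYP-D3(BJ)/def2-SVP moves the barrier, counted from the reactant at its lowest located minimum, by 0.5 kcal/mol, which counts as about the same. Next, in electronic energy in the gas phase, the change from B3LYP-D3(BJ)/def2-SVP to B3LYP-D3(BJ)/6-31G(d)//B3LYP-D3(BJ)/def2-SVP moves the barrier, counted from the reactant at its lowest located minimum, by 0.7 kcal/mol, which counts as about the same. Then, in electronic energy in the gas phase, the change from B3LYP-D3(BJ)/def2-SVP to B3LYP-D3(BJ)/def2-TZVP//B3LYP-D3(BJ)/def2-SVP lowers the barrier, counted from the reactant at its lowest located minimum, by 1.8 kcal/mol. Turning to the other functional, in electronic energy in the gas phase, the change from B3LYP-D3(BJ)/def2-SVP to PBE0-D3(BJ)/def2-SVP//B3LYP-D3(BJ)/def2-SVP raises the barrier, counted from the reactant at its lowest located minimum, by 4.2 kcal/mol. And to close the series, in electronic energy in the gas phase, the change from B3LYP-D3(BJ)/def2-SVP to PBE0-D3(BJ)/def2-TZVP//B3LYP-D3(BJ)/def2-SVP raises the barrier, counted from the reactant at its lowest located minimum, by 2.5 kcal/mol.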